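The forecaster could see the structures and the bonds that change; it could see no number of the calculation. The reaction as drawn is `C[N+:8](=[CH2:1])[CH2-:9].C[C:3](C)=[CH:5]CC#N>>C[N:8]1[CH2:1][C:3](C)(C)[C@H:5](CC#N)[CH2:9]1`. As drawn, from left to right, this step is a 1,3-dipolar cycloaddition of an azomethine ylide to an alkene. Partner A is `[CH2:1]=[N+:8]([CH2-:9])C`, which bears C1, N8 and C9, and partner B is `C[C:3](C)=[CH:5]CC#N`, which bears C3 and C5.

What can be read off the drawing? N8 carries a methyl group and the formal positive charge, and it is bonded to both C1 and C9. C1 is drawn double to N8, and C9 is a methylene end with the formal negative charge. In partner B, C3 carries two methyl groups, while C5 carries one hydrogen and the cyanomethyl chain. On the product side, C1-C3 and C9-C5 are new bonds, C3-C5 drops to a single bond and C1-N8 drops to a single bond. A five-membered ring closes around N8.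

The forecaster reasoned that partner A would be a reactive dipole with only a methyl group on nitrogen. It judged that partner B would be essentially unactivated. It thought that the cyano group would act only weakly across the methylene. The forecaster expected the union of two molecules to add an entropic penalty to the free energy barrier. It thought that the two methyl groups would make C3 hard to approach. It expected C5 to be easier to reach. It concluded that C9-C5 would be the shorter forming bond and C1-C3 the longer one. The forecaster argued that a reactive dipole and a strongly exergonic step would bring an early transition state.

Each of those steps of reasoning needs a number beside it, and a sceptic starts with the height of the climb. What convention must be fixed before any energy means anything? The level is ωB97X-D/def2-TZVP//B3LYP-D3(BJ)/def2-SVP in the gas phase, the energies are given in free energy (harmonic, 1 M) and a barrier is counted from the separated molecules, unless something else is named. How high, then, is the saddle point, and how much does the answer depend on the method? On the geometries optimised at B3LYP-D3(BJ)/def2-SVP, the saddle point's and those of the minima on both sides, the barrier in free energy (harmonic, 1 M) above the separated molecules in the gas phase comes to 10.6 kcal/mol at B3LYP-D3(BJ)/def2-SVP, 20.8 kcal/mol at B3LYP/6-31G(d), 10.0 kcal/mol at PBE0-D3(BJ)/def2-SVP, 14.5 kcal/mol at ωB97X-D/6-311+G(d,p) and 16.2 kcal/mol at ωB97X-D/def2-TZVP. The blind forecast of 21.0 kcal/mol for the barrier in free energy (harmonic, 1 M) above the separated molecules at ωB97X-D/def2-TZVP//B3LYP-D3(BJ)/def2-SVP in the gas phase turned out 4.8 kcal/mol too high.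

What lies at the far end of the path? The calculation arrives at a -52.2 kcal/mol reaction energy between the separate, relaxed molecules of the two sides, in free energy (harmonic, 1 M) at ωB97X-D/def2-TZVP//B3LYP-D3(BJ)/def2-SVP in the gas phase.

Does a surrounding continuum change the height? The barrier, counted from the separated molecules, rises by 2.5 kcal/mol on the way from the gas phase into the SMD (solvation model based on density) continuum model of toluene, at B3LYP-D3(BJ)/def2-SVP, in electronic energy. Next, the barrier, counted from the separated molecules, rises by 4.4 kcal/mol on the way from the gas phase into the SMD (solvation model based on density) continuum model of acetonitrile, at B3LYP-D3(BJ)/def2-SVP, in electronic energy.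

Which pair of frontier orbitals lies closest in energy? The gap from the HOMO of partner B to the LUMO of partner A at B3LYP-D3(BJ)/def2-SVP, 7.1 eV, is larger than the gap from the HOMO of partner A to the LUMO of partner B at B3LYP-D3(BJ)/def2-SVP, 4.1 eV. Does charge move between the partners on the way up? By bond order is meant the Wiberg bond order in the IAO basis, by charge the IAO charge, at B3LYP-D3(BJ)/def2-SVP. Partner A has given up 0.15 e of charge at the transition state, and partner B has taken up 0.15 e of charge at the transition state.

Does the path pass through any intermediate? The path has a single stage, and the saddle point has a single imaginary frequency of 283i cm-1.

How far apart do the reacting carbons stand there? Take the bond that reaches the carbon with the two methyl groups. The optimised structure has C1-C3 at 2.42 Å at the transition state. The forecast of 2.45 Å for C1-C3 turned out 0.03 Å too long, which counts as a hit.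

Now the bond that reaches the carbon with the cyanomethyl chain. The same structure has C9-C5 at 2.53 Å. The forecast of 2.25 Å for C9-C5 turned out 0.28 Å too short.

What yardstick do those distances need? The finished ring supplies it, with C1-C3 at 1.54 Å at the product end of the path and C9-C5 at 1.55 Å.

A distance still leaves one question open: how much bond exists at that distance? The bond order of C1-C3 at the transition state, 0.26, and that of C9-C5, 0.24, are about the same. The bonds of the starting molecules stand at a C3-C5 bond order of 1.60 at the transition state, a C1-N8 bond order of 1.34 and an N8-C9 bond order of 1.35. How far has the whole change come at this point? The two forming bonds have made 25% of their change in bond order on average, and the step has a synchronicity of 0.96 at the transition state. The blind forecast that the transition state would be early holds: the transition state is early.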